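I begin with what the forecaster could see. It had the structures, the bonds that change, the level and the medium. It had no number of the calculation. I look at the same drawing: `C1CC1[NH2+:1][BH3-:7].CC[C:4](C(F)(F)F)=[O:9]>>C1CC1[NH:1][BH2:7].CC[C@@H:4](C(F)(F)F)[OH:9]`. The step drawn here, read from left to right, is a transfer of two hydrogens from an amine borane to a carbonyl group. Partner A is `[BH3-:7][NH2+:1]C1CC1`, which bears N1, H7, H1 and B7, and partner B is `CC[C:4](=[O:9])C(F)(F)F`, which bears C4 and O9.

I read the atoms one by one. N1 carries the cyclopropyl ring, H1 and B7. B7 carries H7. C4 carries an ethyl group, the trifluoromethyl group and O9. H7 goes from B7 to C4. H1 goes from N1 to O9. That much is fixed by the drawing.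

Now the forecaster's reasoning. The forecaster reasoned that no charged intermediates were needed. It thought the trifluoromethyl group would make C4 unusually electrophilic. The forecaster expected the barrier above the separated molecules to sit under that of an ordinary ketone. It expected the hydride to start attaching with modest reorganisation of the borane. The forecaster reasoned that O9 would be left less basic. The proton transfer from N1 should then trail the hydride. The forecaster pictured H7-C4 as still long at the saddle point. It expected H1-N1 to be only slightly stretched. The forecaster reasoned that both hydrogens would stand off their product positions. It expected a strongly downhill reaction. It concluded that the transition state should be early.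

I turn to the calculation, and to the energies. Unless something else is named, barriers are counted from the separated molecules and given in electronic energy, in the gas phase, at ωB97M-V/def2-TZVP//B3LYP-D3(BJ)/def2-SVP. I take the two ends of the step at once: the step carries a reaction energy that comes to -27.3 kcal/mol between the separate, relaxed molecules of the two sides, in electronic energy at ωB97M-V/def2-TZVP//B3LYP-D3(BJ)/def2-SVP in the gas phase. Now the climb. From the complex of the two partners, the calculation has a barrier that comes to 10.0 kcal/mol above the complex of the two partners, in electronic energy at ωB97M-V/def2-TZVP//B3LYP-D3(BJ)/def2-SVP in the gas phase. From the separated molecules, it has a barrier that comes to -0.8 kcal/mol above the separated molecules, in electronic energy at ωB97M-V/def2-TZVP//B3LYP-D3(BJ)/def2-SVP in the gas phase. The blind forecast of 19.0 kcal/mol for the barrier in electronic energy above the separated molecules at ωB97M-V/def2-TZVP//B3LYP-D3(BJ)/def2-SVP in the gas phase came out 19.8 kcal/mol too high. The separated molecules first bind to a complex that lies 10.8 kcal/mol below them; the saddle point lies above that complex and below the separated molecules: hence the minus sign.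

What does reaching the saddle point cost each partner? The electronic distortion energy of partner A at B3LYP-D3(BJ)/def2-SVP in the gas phase, 16.4 kcal/mol, is larger than that of partner B, 15.3 kcal/mol. Against that stands an electronic interaction energy of -39.0 kcal/mol between the two distorted partners at the transition state at B3LYP-D3(BJ)/def2-SVP in the gas phase.

Now the electrons. Bond orders are Wiberg bond orders in the IAO basis and charges are IAO charges, at B3LYP-D3(BJ)/def2-SVP. The gap from the HOMO of partner A to the LUMO of partner B at B3LYP-D3(BJ)/def2-SVP, 5.7 eV, is smaller than the gap from the HOMO of partner B to the LUMO of partner A at B3LYP-D3(BJ)/def2-SVP, 8.5 eV. Which way does charge go? Partner A has given up 0.30 e of charge at the transition state, and partner B has taken up 0.30 e of charge at the transition state. On partner A, I set B7 with a charge of -0.36 e at the reactant end of the path beside B7 with a charge of -0.16 e at the transition state. On partner B, I set O9 with a charge of -0.39 e at the reactant end of the path beside O9 with a charge of -0.54 e at the transition state.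

Now the geometry. The saddle point has a single imaginary frequency of 509i cm-1. Of the stretching of the four forming and breaking bonds in the imaginary mode, H7-C4 makes up 56%. I go to the carbon end of the moving hydride position: the optimised structure has H7-C4 measuring 1.40 Å at the transition state, against H7-C4 measuring 1.11 Å at the product end of the path. The blind forecast of 1.45 Å for H7-C4 at the transition state came out 0.05 Å too long, which counts as a hit. On nitrogen, I start from H1-N1 measuring 1.03 Å at the reactant end of the path and arrive at H1-N1 measuring 1.11 Å at the transition state. The forecast of 1.12 Å for H1-N1 came out 0.01 Å too long, which counts as a hit. The remaining pair stands at B7-H7 measuring 1.37 Å and H1-O9 measuring 1.46 Å. The computed structure also has C4-O9 with a bond order of 1.40 and B7-N1 with a bond order of 0.88.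

One question remains: how far have the bonds come? H7-C4 has covered 43% of the way to its product bond order, and B7-H7 has covered 46% of the way to its product bond order. H1-O9 has covered 24% of the way to its product bond order, and H1-N1 has covered 24% of the way to its product bond order. Along the path the bonds change in one stage. The four forming and breaking bonds have made 34% of their change in bond order on average at the transition state. The blind forecast that the transition state would be early holds: the saddle point is early.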